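`Clc1ccc(/[CH:4]=[CH:1]/[CH2:3][O:9][C:6](C(Cl)(Cl)Cl)=[NH:8])cc1`

N8-C4 has to be made and O9-C3 has to be broken in this reaction: `Clc1ccc(/[CH:4]=[CH:1]/[CH2:3][O:9][C:6](C(Cl)(Cl)Cl)=[NH:8])cc1>>Clc1ccc([C@@H:4]([NH:8][C:6](C(Cl)(Cl)Cl)=[O:9])[CH:1]=[CH2:3])cc1`. As drawn, from left to right, this step is a [3,3]-sigmatropic rearrangement of an allylic imidate to an amide (the Overman type). What do you have on the left? Start at C6, which carries a trichloromethyl group, a double bond to N8 and a single bond to O9. N8 bears one hydrogen. From O9 the chain runs to C3, a methylene carbon, and on to C1, which is double-bonded to C4. C1 and C4 each bear one hydrogen, and C4 also carries a benzene ring with a chlorine para to it. Now, what has to happen to the bonds between those atoms? N8-C4 forms and O9-C3 breaks, as you saw. C6-O9 rises to a double bond, and N8-C6 drops to a single bond, which gives you the amide group. At the other end of the chain, C3-C1 rises to a double bond and C1-C4 drops to a single bond, and C3 becomes the methylene end of a vinyl group. What sits on C4 in the product? You find four different partners: hydrogen, the chlorinated benzene ring, N8 and C1, and the drawing gives this stereocentre one definite configuration. And the saddle point? There the reacting atoms form a ring of six atoms, in a chair. Barriers are heights above the reactant at its lowest located minimum; the structures are the gas-phase ones throughout, and a solvent model is laid on them in single-point calculations; the barriers told here are electronic energies, all at B3LYP-D3(BJ)/def2-SVP. This step's barrier is 29.3 kcal/mol in the gas phase and 26.7 kcal/mol in a conductor-like polarizable continuum model of acetonitrile; that makes a shift of -2.6 kcal/mol. In the class as counted, 395 steps, a median shift of -1.9 kcal/mol is found, and a span of -3.3 kcal/mol to -0.4 kcal/mol for eight of ten; this step belongs to those counted and lies within that span. When a further step of the class is taken up, the barrier in the gas phase less 1.9 kcal/mol serves as the estimate of the one in the conductor-like model of acetonitrile; that estimate has a margin of 1.5 kcal/mol, the span's greatest distance from the median; the margin tells how well the one medium's barrier can stand in for the other's, nothing on the continuum model's accuracy; at 1.5 kcal/mol the margin is over half of the median's 1.9 kcal/mol: the rule says which way the barrier shifts rather than how far. With this step's own numbers the rule reads 29.3 kcal/mol less 1.9 kcal/mol, or 27.4 kcal/mol; the calculation in the conductor-like model of acetonitrile gives 26.7 kcal/mol; the two lie 0.7 kcal/mol apart, inside the margin; had nothing been taken off, 2.6 kcal/mol would lie between the two.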